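I begin with the drawing: `CC(=O)[CH:9]=[N+:2]=[N-:8].CCS[CH:4]=[CH2:5]>>CCS[C@@H:4]1[N:8]=[N:2][C@@H:9](C(C)=O)[CH2:5]1`. C9 carries one hydrogen and an acetyl group. N2 sits between C9 and the end nitrogen N8. On the other partner, C4 carries the ethylthio group and C5 is a bare methylene end. Two bonds form, C9-C5 and N8-C4. C9-N2 and C5-C4 each drop to a single bond. The product holds a ring of five atoms: C4, N8, N2, C9 and C5.

As drawn, from left to right, this step is a 1,3-dipolar cycloaddition of a diazo compound to an alkene.

Now I ask how hard this should be. The forecaster reasoned that the acetyl group would pull electron density from C9. The forecaster reasoned that the sulfur would push density onto C5 through its lone pair. C4 should then be the carbon best able to carry positive character. That pairing of C9 with C5 and of C4 with N8 should ease the barrier. The forecaster expected a real activation energy all the same, from asynchronous bond formation and from bringing two molecules together.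

I turn to the energy of the whole step. The forecaster reasoned that two pi bonds would become two sigma bonds. It expected the diazo unit's stabilisation to be lost and the acetyl conjugation to be partly sacrificed. The new ring and the retained nitrogen-nitrogen double bond should offset that weakly. The forecaster concluded that the step would clearly release energy.

Time for numbers. What follows is electronic energy at ωB97M-V/def2-TZVP on geometries from B3LYP-D3(BJ)/def2-SVP in the gas phase, with each barrier counted from the separated molecules, wherever nothing else is named. The calculation arrives at a barrier that comes to 19.0 kcal/mol in electronic energy above the separated molecules at ωB97M-V/def2-TZVP//B3LYP-D3(BJ)/def2-SVP in the gas phase. The blind forecast of 14.0 kcal/mol for the barrier in electronic energy above the separated molecules at ωB97M-V/def2-TZVP//B3LYP-D3(BJ)/def2-SVP in the gas phase turned out 5.0 kcal/mol too low.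

That is only the bare electronic value. Zero-point energy is the vibrational energy a molecule keeps even at absolute zero. With that term in, I reach a barrier that comes to 20.4 kcal/mol in electronic energy with zero-point energy above the separated molecules at ωB97M-V/def2-TZVP//B3LYP-D3(BJ)/def2-SVP in the gas phase. Going from electronic energy to electronic energy with zero-point energy at B3LYP-D3(BJ)/def2-SVP in the gas phase raises the barrier, counted from the separated molecules, by 1.4 kcal/mol.

Enthalpy comes next, and I land on a barrier that comes to 19.8 kcal/mol in enthalpy above the separated molecules at ωB97M-V/def2-TZVP//B3LYP-D3(BJ)/def2-SVP in the gas phase. Going from electronic energy to enthalpy at B3LYP-D3(BJ)/def2-SVP in the gas phase moves the barrier, counted from the separated molecules, by 0.8 kcal/mol: the two values count as about the same.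

I go on and write down a barrier that comes to 32.8 kcal/mol in free energy (harmonic, 1 atm) above the separated molecules at ωB97M-V/def2-TZVP//B3LYP-D3(BJ)/def2-SVP in the gas phase. Going from electronic energy to free energy (harmonic, 1 atm) at B3LYP-D3(BJ)/def2-SVP in the gas phase raises the barrier, counted from the separated molecules, by 13.8 kcal/mol.

Then the low modes. I switch their treatment and reach a barrier that comes to 33.8 kcal/mol in free energy (low modes after Grimme, 1 atm) above the separated molecules at ωB97M-V/def2-TZVP//B3LYP-D3(BJ)/def2-SVP in the gas phase.

The standard state is the last setting. I change it and write a barrier that comes to 30.9 kcal/mol in free energy (harmonic, 1 M) above the separated molecules at ωB97M-V/def2-TZVP//B3LYP-D3(BJ)/def2-SVP in the gas phase. With both settings changed, I have a barrier that comes to 31.9 kcal/mol in free energy (low modes after Grimme, 1 M) above the separated molecules at ωB97M-V/def2-TZVP//B3LYP-D3(BJ)/def2-SVP in the gas phase.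

Where does the step lead? I note a reaction energy that comes to -20.3 kcal/mol in electronic energy between the minima at the two ends of the path at B3LYP-D3(BJ)/def2-SVP in the gas phase. The path ends on a reaction energy that comes to -27.9 kcal/mol in electronic energy between the minima at the two ends of the path at ωB97M-V/def2-TZVP//B3LYP-D3(BJ)/def2-SVP in the gas phase. The step yields a reaction energy that comes to -32.7 kcal/mol in electronic energy between the separate, relaxed molecules of the two sides at ωB97M-V/def2-TZVP//B3LYP-D3(BJ)/def2-SVP in the gas phase. The blind forecast of -35.0 kcal/mol for the reaction energy in electronic energy between the separate, relaxed molecules of the two sides at ωB97M-V/def2-TZVP//B3LYP-D3(BJ)/def2-SVP in the gas phase turned out 2.3 kcal/mol too low.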